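`C[C:6](=[CH2:3])[C:1](F)=[CH2:4].[CH2:5]=[O:9]>>C[C:6]1=[C:1](F)[CH2:4][O:9][CH2:5][CH2:3]1`

`CO[C:1]([C:6](C)=[CH2:3])=[CH2:4].[CH2:5]=[O:9]>>CO[C:1]1=[C:6](C)[CH2:3][CH2:5][O:9][CH2:4]1`

Taken from left to right as drawn, the one reaction is a hetero-Diels-Alder reaction of a diene with a heterodienophile and so is the other.

Notes to self. The fluoro member and the methoxy member share this much: on the left-hand side, a diene chain running C3, C6, C1, C4, with double bonds at C3-C6 and C1-C4 and a methyl group on C6, stands beside formaldehyde, whose double bond is C5-O9. On the right-hand side there is one molecule, a six-membered ring running C6, C1, C4, O9, C5, C3. Two bonds form: C3-C5 and C4-O9. C3-C6, C1-C4 and C5-O9 each drop to a single bond, and C6-C1 rises to a double bond. The one changed group is on C1: fluorine in the fluoro member, a methoxy group bound through its oxygen in the methoxy member. On both sides it stands directly on C1, an atom whose bonds change, and next to C4 and C6.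

In the solvent model no structure is relaxed again: reactants and products stand as optimised in the gas phase; the level B3LYP-D3(BJ)/def2-SVP and electronic energy are common to the four reaction energies; for both members the reaction energy is taken between the separate, relaxed molecules of the two sides, right-hand side less left-hand side; reaction energies are ranked with their signs, the more negative being the lower, and not ranked at 1.0 kcal/mol or less apart.

In the gas phase, -31.4 kcal/mol is computed as the reaction energy of the fluoro member, -28.0 kcal/mol as that of the methoxy member, so that the fluoro member lies 3.4 kcal/mol lower.

Taken in a conductor-like polarizable continuum model of acetonitrile, the reaction energy is -29.1 kcal/mol in the fluoro member's case and -26.1 kcal/mol in the methoxy member's; the two differ by 3.0 kcal/mol, with the fluoro member the lower.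

Subtracting the fluoro member's reaction energy from the methoxy member's gives the energy of a formal exchange: the methoxy member's reaction forwards, the fluoro member's backwards.

On going from the gas phase to the conductor-like model of acetonitrile the reaction energy of the fluoro member shifts by +2.3 kcal/mol, the one of the methoxy member by +1.9 kcal/mol; the difference reads +3.4 kcal/mol in the gas phase and +3.0 kcal/mol in the conductor-like model of acetonitrile and so changes by 0.4 kcal/mol.

In this class, where 479 pairs of 470 reactions are counted, the median shift of a reaction energy is 2.1 kcal/mol in size, the median change of a difference 0.6 kcal/mol; eight in ten differences change by 1.3 kcal/mol or less; ranking is possible in the gas phase for 337 pairs: in the conductor-like model of acetonitrile the ranking comes out the same in 318, opposite in 1, too close to call in 18; that count includes this pair.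

For one more pair from the class, the difference in the gas phase serves as the estimate in the conductor-like model of acetonitrile, to within 1.3 kcal/mol eight times out of ten; the lower member stays the lower in 318 of 337 pairs that can be ranked; for a single reaction energy the median shift is 2.1 kcal/mol, two times the difference's 0.6 kcal/mol or more; agreement between the two settings is counted; the accuracy of the continuum model is a separate matter.

In this pair the difference changes by 0.4 kcal/mol, within the rule's 1.3 kcal/mol; and the fluoro member keeps the lower reaction energy from the gas phase to the conductor-like model of acetonitrile.

How often such an estimate holds was counted on some computed cases of the class; for further cases it may hold less often.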